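The question: which bonds change in the step below, and what stands at its reacting atoms? The drawing puts a methoxy group and an oxazole ring on neighbouring carbons of a sulfur-containing ring: `CO[C:3]1=[C:5](c2ncco2)[CH2:1][S:7](=O)(=O)[CH2:6]1>>CO[C:3]([C:5](c1ncco1)=[CH2:1])=[CH2:6].O=[S:7]=O`. The step drawn here, read from left to right, is a cheletropic loss of sulfur dioxide from a 3-sulfolene to a diene. The reactant is a five-membered cyclic sulfone whose ring holds one carbon-carbon double bond. The methoxy oxygen is bonded to C3, and the oxazole ring is bonded to C5 through its carbon between nitrogen and oxygen. Those two carbons are the ends of the ring double bond. C1 and C6 are methylene carbons, each bonded to S7, which carries two oxo groups. C1 is attached to C5, and C6 is attached to C3. Two bonds break, C1-S7 and C6-S7, and S7 leaves with its two oxygens as sulfur dioxide. C1-C5 rises to a double bond, C3-C6 rises to a double bond, and C5-C3 drops to a single bond. The other product, `[CH2:6]=[C:3](OC)[C:5](=[CH2:1])c1ncco1`, is an open-chain diene whose terminal carbons are C1 and C6. Every structure stays as optimised in the gas phase; a solvent model changes the energy alone; each barrier stands above the reactant at its lowest located minimum; one level serves throughout, B3LYP-D3(BJ)/def2-SVP, and the energies are electronic. For this step the calculation gives a barrier of 20.6 kcal/mol in the gas phase and of 19.9 kcal/mol in a conductor-like polarizable continuum model of toluene: a change of -0.7 kcal/mol. Looking at all 494 counted steps of this class, this change of medium moves the barrier by +0.7 kcal/mol in the median; +0.1 kcal/mol to +1.2 kcal/mol covers eight of ten steps; this step is one of the counted; it lies below that span. Turning to a further step of this class, the barrier in the gas phase plus 0.7 kcal/mol serves as the estimate of the one in the conductor-like model of toluene, plus or minus 0.6 kcal/mol, the farthest that the span runs from its median; no error of a continuum model is in that margin, only the spread of the shift; at 0.6 kcal/mol the margin is over half of the median's 0.7 kcal/mol: the rule says which way the barrier shifts rather than how far. Carried out on this step, the rule gives 20.6 kcal/mol plus 0.7 kcal/mol, that is 21.3 kcal/mol; in the conductor-like model of toluene the calculation finds 19.9 kcal/mol; the gap, 1.4 kcal/mol, lies outside the margin; with nothing added the gap would be 0.7 kcal/mol: on this step the rule does worse than leaving the barrier as it is. B3LYP-D3(BJ)/def2-SVP puts this step's gas-phase barrier too low: on the same geometries ωB97M-V/def2-TZVP gives 33.5 kcal/mol.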